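`CC(C)[C:2]#[N+:3][O-:5].C/[CH:6]=[CH:7]/Br`

Two bonds have to be made here, C2-C6 and O5-C7, and each joins an atom of one molecule to an atom of the other. In the same step C2-N3 drops from a triple to a double bond, and C6-C7 drops to a single bond. The link N3-O5 is drawn single on both sides of the arrow; the formal positive charge on N3 and the formal negative charge on O5 are gone in the product.

One partner is the nitrile oxide `CC(C)[C:2]#[N+:3][O-:5]`, a chain of C2, N3 and O5 with O5 at its end. C2 carries an isopropyl group, joined through that group's central carbon. The other partner is the alkene `C/[CH:6]=[CH:7]/Br`. C6 and C7 are the two carbons of its double bond, and each bears one hydrogen. C6 carries the methyl group and C7 the bromine atom, and these two groups are drawn trans across the double bond.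

The product is `CC(C)[C:2]1=[N:3][O:5][C@H:7](Br)[C@H:6]1C`, a single molecule that holds every heavy atom of the two partners. Its ring has five members, in the order C2, N3, O5, C7, C6 and back to C2, so it contains three carbons, one nitrogen and one oxygen. The isopropyl group stays on C2, between N3 and C6 in the ring. The methyl group stays on C6, between C2 and C7. The bromine atom stays on C7, between C6 and O5, so C7 carries both the ring oxygen and the halogen. C6 and C7 each keep their hydrogen, and both are drawn with a defined configuration.

For this reaction's class there is a card, counted over 30 reactions that we computed ourselves; as drawn, each is a 1,3-dipolar cycloaddition of a nitrile oxide to an alkene, and each has a path that joins its two ends; all of them pair a nitrile oxide with an (E)-1,2-disubstituted alkene, come from parent structures in which the group on the nitrile oxide's carbon and the (E) group across the double bond from the methyl group are varied, and have 9 to 11 non-hydrogen atoms in all. At ωB97M-V/def2-TZVP//B3LYP-D3(BJ)/def2-SVP in the gas phase, all energies are electronic; a barrier counts from the separated molecules. On the card the middle eight tenths of the barriers run from 8.8 kcal/mol to 14.7 kcal/mol, around a median of 11.7 kcal/mol. With each member left out in turn, the median of the others misses its barrier by 2.4 kcal/mol on the mean and comes within two kcal/mol for 43% of them. This reaction's own estimate, made without it, is 11.4 kcal/mol. Its calculated barrier is 15.2 kcal/mol. This barrier lies over the upper end of the span in which eight of ten of the card's barriers lie. The estimate is 3.8 kcal/mol too low; this miss is larger than the card's mean error, 2.4 kcal/mol. At the saddle point, C2-C6 measures 2.12 Å to 2.23 Å in eight of ten of the card's reactions, 2.20 Å by the card's estimate and 2.14 Å in the calculation; O5-C7 measures 2.19 Å to 2.61 Å in eight of ten of the card's reactions, 2.39 Å by the card's estimate and 2.36 Å in the calculation. The saddle point is early, judged by how far the bond changes have come.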